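The question is how the lactone `O=[C:7]1[O:3][CH2:5][C@H:1]1OC(F)(F)F` comes apart into the ketene `O=C=COC(F)(F)F` and formaldehyde `C=O`, and how high the barrier of this step is.

C1 carries the trifluoromethoxy group and one hydrogen, and it is bonded to the carbonyl carbon C7. C5 is a methylene carbon, bonded to C1 and to the ring oxygen O3, and O3 is in turn bonded to C7. The ring of the reactant has four atoms. Two bonds break, C1-C5 and O3-C7, and no bond forms. C1-C7 rises to a double bond, which gives the ketene. C5-O3 rises to a double bond, which gives formaldehyde.

From these structures one would expect a costly step. The forecaster reasoned that a four-centre fragmentation should be orbitally awkward and demand much energy, even with the opening of the small ring as a help. The forecaster expected C1-C5 to stretch first. C1 would take on enolate-like character, with support from the carbonyl group and the trifluoromethoxy group. C5 would become cation-like, with O3 beside it as a help. O3-C7 would then lengthen as C7 straightened toward the ketene. The forecaster judged that the transition state should sit centrally, with both bonds partly broken and neither fragment complete. The forecaster concluded that the path should run in one stage, through a single transition state with no intermediate.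

Now the path itself, from the reactant end onward. Unless something else is named, an energy here is an electronic energy at B3LYP-D3(BJ)/def2-SVP in the gas phase, and a barrier is counted from the minimum at the reactant end of the path. By bond order is meant the Wiberg bond order in the IAO basis.

The two ring bonds are the ones to watch. 2% into the stretch of the path in which the bonds change, the electronic energy at B3LYP-D3(BJ)/def2-SVP in the gas phase stands at 14.0 kcal/mol above the minimum at the reactant end of the path; C1-C5 is 1.60 Å long (bond order 0.94), O3-C7 is 1.39 Å long (0.98).

Where does the transition state lie? The transition state comes at 67% of the stretch of the path in which the bonds change. The blind forecast that the transition state would be central does not hold: judged by how far the bond changes have come, the transition state is late.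

How high is the saddle point? The climb comes out as a 53.7 kcal/mol barrier in electronic energy above the minimum at the reactant end of the path at B3LYP-D3(BJ)/def2-SVP in the gas phase. Beside it stands a 57.6 kcal/mol barrier in electronic energy above the minimum at the reactant end of the path at ωB97M-V/def2-TZVP//B3LYP-D3(BJ)/def2-SVP in the gas phase. On the height of the saddle point, the blind forecast of 54.0 kcal/mol for the barrier in electronic energy above the minimum at the reactant end of the path at B3LYP-D3(BJ)/def2-SVP in the gas phase lies 0.3 kcal/mol over the calculated value and counts as a hit.

Do C1-C5 and O3-C7 change together, or one after the other? In the calculation, C1-C5 reaches half of its change at 54% of the stretch of the path in which the bonds change, and O3-C7 reaches half of its change at 60% of that stretch. The blind forecast that C1-C5 would change before O3-C7 along the path has the numbers leaning in its favour: they put C1-C5 ahead, though not by enough on every measure for a firm call.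

Past the transition state, the same two ring bonds can be followed toward the product end, where the ketene and formaldehyde separate. 99% into the stretch of the path in which the bonds change, the electronic energy at B3LYP-D3(BJ)/def2-SVP in the gas phase stands at 44.9 kcal/mol above the minimum at the reactant end of the path; C1-C5 is 2.77 Å long (bond order 0.03), O3-C7 is 2.29 Å long (0.09).

There remains the shape of the whole path. The blind forecast that the path would run in one stage holds: the path runs in one stage.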